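The groups at the reacting atoms can be read from the step as drawn: `c1ccc(Oc2ccc[c:7]([N:2]=[N+:4]=[N-:6])[n:1]2)cc1>>c1ccc(Oc2ccc[c:7]3[n:2][n:4][n:6][n:1]23)cc1`. As drawn, from left to right, this step is an azide-tetrazole ring closure. The reactant is a pyridine with a substituent on each carbon flanking the ring nitrogen N1. C7 bears the azido group, a chain of three nitrogens: N2 is bonded to C7, N4 in the middle carries a formal positive charge, and N6 at the end carries a formal negative charge. The carbon on the other side of N1 bears a phenoxy group, whose oxygen links the pyridine to an unsubstituted phenyl ring. In the reactant, N1 has two neighbours, C7 and the carbon bearing the phenoxy group. The chain is attached to the ring through C7, so N1 and N6 stand at the two ends of a path of five atoms: N1, C7, N2, N4, N6. The one new bond is N1-N6, and it closes these five atoms into a tetrazole ring. The product is an isomer of the reactant, and its drawing carries no formal charges. N1 now has three ring bonds and, with C7, is one of the two atoms shared by the five-membered ring and the six-membered ring. C7-N2, a single bond in the azido group, gains double-bond character. A solvent model enters by single points alone, on the geometries optimised in the gas phase; the barriers told here are electronic energies, all at B3LYP-D3(BJ)/def2-SVP; the zero of every barrier is the reactant at its lowest located minimum. For this step the calculation gives a barrier of 23.7 kcal/mol in the gas phase and of 21.9 kcal/mol in a conductor-like polarizable continuum model of acetonitrile: a change of -1.8 kcal/mol. Across the 414 steps counted in this class, the median shift of the barrier is -1.2 kcal/mol; eight of ten lie between -1.8 kcal/mol and -0.5 kcal/mol; this step belongs to those counted and lies at the lower edge of that span. Turning to a further step of this class, to get the barrier in the conductor-like model of acetonitrile, take 1.2 kcal/mol off the one in the gas phase, plus or minus 0.7 kcal/mol, the span's greatest distance from the median; that margin is on the change of medium alone; the margin of this class is larger than half of its median shift (0.7 kcal/mol against 1.2 kcal/mol): in eight of ten counted steps the barrier shifts the same way, by -1.8 kcal/mol at one end and -0.5 kcal/mol at the other. With this step's own numbers the rule reads 23.7 kcal/mol less 1.2 kcal/mol, or 22.5 kcal/mol; computed in the conductor-like model of acetonitrile, the barrier is 21.9 kcal/mol; the gap, 0.6 kcal/mol, lies inside the margin; had nothing been taken off, 1.8 kcal/mol would lie between the two.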